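Which bonds change when `C[C@@H:1]1[CH2:3][O:7][C:6]1=O>>C[CH:1]=[C:6]=O.[CH2:3]=[O:7]` runs from left to right, and what barrier does the calculation give for this step? As drawn, from left to right, this step is a [2+2] cycloreversion of a beta-lactone to a ketene and a carbonyl compound.

C1-C3 and O7-C6 are the two bonds that break, C1-C6 rises to a double bond, and C3-O7 rises to a double bond. These four labels cover the whole ring of the reactant `C[C@@H:1]1[CH2:3][O:7][C:6]1=O`: going round it, C1 is joined to C3, C3 to O7, O7 to C6, and C6 back to C1, a ring of four atoms, three of them carbon and one oxygen. The two bonds that break share no atom, and the two that become double bonds share none either.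

C1 is the stereocentre as drawn: it bears a methyl group and one hydrogen, and its other two bonds are the ring bonds to C3 and C6. C3 is a methylene carbon with two hydrogens. O7 is the ring oxygen, bonded to C3 and C6. C6 is the carbonyl carbon of the lactone and bears an unlabelled oxygen through a double bond, which stands on both sides of the arrow. The bonds of the methyl group and the bonds to hydrogen are absent from the list of changes.

One molecule stands on the left and two on the right. In the ketene `C[CH:1]=[C:6]=O`, C6 bears two double bonds, one to C1 and one to the unlabelled oxygen, and C1, with its methyl group and hydrogen, is a stereocentre no longer. In formaldehyde `[CH2:3]=[O:7]`, C3-O7 is the double bond, and C3 bears its two hydrogens.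

Counted from the reactant at its lowest located minimum; in this class one molecule passes through the saddle point; all at B3LYP-D3(BJ)/def2-SVP, geometries and harmonic frequencies too, as an ideal gas at 298.15 K and 1 atm. The Gibbs free energy of activation is the electronic barrier plus the changes in zero-point energy and thermal enthalpy, plus the entropy term, which is minus the temperature times the change in entropy. A correction of -4.5 kcal/mol leads from 56.5 kcal/mol in electronic energy to 52.0 kcal/mol in free energy. The entropy term alone comes to -1.5 kcal/mol: a single molecule keeps its translation and nearly all its rotation on the way to the saddle point. In the 166 reactions counted for this class the median correction is -3.4 kcal/mol, four in five from -4.2 kcal/mol to -2.7 kcal/mol; here it lies under that range. For a further reaction of the class: its electronic barrier less 3.4 kcal/mol, margin 0.8 kcal/mol: enough in at least four of five counted reactions. 56.5 kcal/mol less 3.4 kcal/mol leaves 53.1 kcal/mol; computed: 52.0 kcal/mol; the gap, 1.1 kcal/mol, lies outside the margin.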